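The forecaster could see the structures, the bonds that change, the level and the medium, and it could see no number of the calculation. Its task was the step `COC(OC)S(=O)(=O)[N:4]=[S@:5](C)[CH2:1][CH:2]=[CH2:6]>>COC(OC)S(=O)(=O)[N:4]([CH2:6][CH:2]=[CH2:1])[S:5]C`. The step drawn here, read from left to right, is a [2,3] rearrangement of an allyl sulfilimine to an N-allyl sulfenamide. On the left, S5 carries a methyl group, the allyl chain through C1, and N4, and N4 bears a sulfonyl group with a dimethoxymethyl substituent. On the right, N4 carries C6, S5 and that same sulfonyl group, while S5 keeps its methyl group and its link to N4. C1-S5 breaks and C6-N4 forms, so the allyl chain changes its point of attachment from one end to the other. In the drawing, C2-C1 rises to a double bond and C6-C2 drops to a single bond.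

The forecaster reasoned that the sulfonyl group would make the nitrogen a weaker nucleophile and would raise the barrier somewhat. It also reasoned that the polarized, ylide-like sulfur-nitrogen bond would become an ordinary single bond. The forecaster expected a weak carbon-sulfur bond to be traded for a stronger carbon-nitrogen bond, which would make the step clearly exothermic. The forecaster judged that a push from the ylide character should work against the deactivated nitrogen, and that the barrier should come from the balance of the two. The forecaster concluded that an exothermic step with a deactivated nucleophile should have a transition state roughly midway. C1-S5 was expected to be stretched beyond its normal length but still partly bonded. Sulfur bonds were thought to be long and soft, so the breaking bond was expected to be the longer of the two contacts. The forming carbon-nitrogen bond was expected to start from a shorter equilibrium value and to be already in bonding range.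

Now the calculation. The saddle point carries a single imaginary frequency of 228i cm-1, and the path has a single stage. Its height is the next question, and unless something else is named, barriers are counted from the reactant at its lowest located minimum and given in electronic energy, in the gas phase, at ωB97M-V/def2-TZVP//B3LYP-D3(BJ)/def2-SVP. The calculation gives a 21.2 kcal/mol barrier at ωB97M-V/def2-TZVP//B3LYP-D3(BJ)/def2-SVP in the gas phase, in electronic energy, above the reactant at its lowest located minimum. The blind forecast of 21.0 kcal/mol for the barrier in electronic energy above the reactant at its lowest located minimum at ωB97M-V/def2-TZVP//B3LYP-D3(BJ)/def2-SVP in the gas phase proved 0.2 kcal/mol too low, which counts as a hit. Beyond the saddle point comes a -19.2 kcal/mol reaction energy at ωB97M-V/def2-TZVP//B3LYP-D3(BJ)/def2-SVP in the gas phase, in electronic energy, between the reactant and the product, each at its lowest located minimum.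

The geometry of the forming bond comes next. The path ends with C6-N4 at 1.47 Å at the product end of the path. The optimised saddle point has C6-N4 at 2.33 Å at the transition state. The forecast of 2.15 Å for C6-N4 proved 0.18 Å too short. For the breaking bond, the path opens with C1-S5 at 1.90 Å at the reactant end of the path. The same saddle point has C1-S5 at 2.46 Å at the transition state. The forecast of 2.35 Å for C1-S5 proved 0.11 Å too short, which counts as a hit.

Bonding and charge at the saddle point remain. Bond orders are Wiberg bond orders in the IAO basis and charges are IAO charges, at B3LYP-D3(BJ)/def2-SVP. The two bonds named in the drawing stand at a C6-N4 bond order of 0.27 at the transition state and a C1-S5 bond order of 0.36. Inside the allyl chain the computed structure has a C2-C1 bond order of 1.44 and a C6-C2 bond order of 1.53. On sulfur, the path opens with a charge of 0.86 e on S5 at the reactant end of the path, and the saddle point has a charge of 0.55 e on S5 at the transition state. On nitrogen, the path opens with a charge of -0.96 e on N4 at the reactant end of the path, and the saddle point has a charge of -0.80 e on N4 at the transition state.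

How far has each bond come? C6-N4 has made 27% of its change in bond order, and C1-S5 has made 56% of its change in bond order. Along the path C1-S5 changes before C6-N4, and C1-S5 is further along than C6-N4 at the transition state. Turning to the motion at the saddle point, of the stretching of the two forming and breaking bonds in the imaginary mode, C6-N4 makes up 62%. On average the two forming and breaking bonds stand at 42% of their change in bond order at the transition state, with a synchronicity of 0.66 at the transition state. The blind forecast that the transition state would be central holds: the transition state is central.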